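Ask yourself which groups sit at the reacting atoms, and read them off the drawing: `CC(=O)[N-:7][N+:4](C)=[CH2:9].C1CC1[CH:8]=[CH2:1]>>CC(=O)[N:7]1[N:4](C)[CH2:9][CH2:1][C@@H:8]1C1CC1`. The step drawn here, read from left to right, is a 1,3-dipolar cycloaddition of an azomethine imine to an alkene. Take the azomethine imine. Its end at N7 carries the formal minus charge and an acetyl group, its middle atom N4 carries the formal plus charge and a methyl group, and its other end, C9, is a methylene carbon doubly bonded to N4. Now the alkene. C1 is its terminal methylene carbon, and C8 holds one hydrogen and the cyclopropyl group. Which bonds change? Two bonds form: C9-C1 forms between the two methylene carbons, and N7-C8 forms between the acetyl-bearing nitrogen and the carbon with the cyclopropyl group. C9-N4 drops to a single bond, and C1-C8 drops to a single bond. What do you get? A neutral five-membered ring of N7, N4, C9, C1 and C8, with both formal charges gone and C8 drawn as a stereocentre. Every structure stays as optimised in the gas phase; a solvent model changes the energy alone; barriers are told in electronic energy, at B3LYP-D3(BJ)/def2-SVP; the zero of every barrier is the separated molecules. From a conductor-like polarizable continuum model of acetonitrile to the SMD (solvation model based on density) continuum model of acetonitrile this step's barrier goes from 6.0 kcal/mol to 5.6 kcal/mol; that makes a shift of -0.4 kcal/mol. Across the 247 steps counted in this class, this change of model moves the barrier by -0.7 kcal/mol in the median; -1.2 kcal/mol to -0.4 kcal/mol covers eight of ten steps; this step belongs to those counted and lies at the upper edge of that span. Should a further step of the class come up, take 0.7 kcal/mol off the value in the conductor-like model of acetonitrile, and the result estimates that step's barrier in the SMD model of acetonitrile; the margin that goes with the estimate is 0.5 kcal/mol (so far does the span reach from its median); the margin is on the shift alone, not on how true either model is; with 0.5 kcal/mol of margin on 0.7 kcal/mol, eight cases of ten share the sign of the shift, while its size runs from -1.2 kcal/mol to -0.4 kcal/mol. Carried out on this step, the rule gives 6.0 kcal/mol less 0.7 kcal/mol, that is 5.3 kcal/mol; the barrier computed in the SMD model of acetonitrile is 5.6 kcal/mol, a distance of 0.3 kcal/mol, inside the margin; with nothing taken off the gap would be 0.4 kcal/mol.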